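Before any calculation, the forecaster could see the two structures, the bonds that change, the level of theory and the medium, and it could see no number from the calculation. The reaction as drawn is `Clc1ccc([N:3]=[N+:5]=[N-:7])cc1.C/[CH:9]=[CH:8]\OC(F)(F)F>>C[C@@H:9]1[N:7]=[N:5][N:3](c2ccc(Cl)cc2)[C@@H:8]1OC(F)(F)F`. As drawn, from left to right, this step is a 1,3-dipolar cycloaddition of an azide to an alkene. Partner A is `[N-:7]=[N+:5]=[N:3]c1ccc(Cl)cc1`, which bears N3, N5 and N7, and partner B is `C/[CH:9]=[CH:8]\OC(F)(F)F`, which bears C8 and C9. In partner A, N3 carries the para-chlorophenyl ring, N7 is the terminal nitrogen and N5 stands between them. In partner B, C8 carries the trifluoromethoxy group and C9 carries the methyl group, and these two groups stand cis across the double bond as drawn. Two bonds form, N3-C8 and N7-C9, and a five-membered ring closes that holds N3, N5, N7, C9 and C8. In the drawn product, C8-C9 has dropped to a single bond, and N3-N5 has dropped to a single bond as well.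

The forecaster reasoned that the oxygen lone pair on C8 should push electron density onto C9 despite the trifluoromethyl group. C9 would then be the more nucleophilic end of partner B. The forecaster judged N7 to be the more electrophilic end of partner A. The forecaster assumed N3 to be the more nucleophilic end. The natural pairing would then bring N7 toward C9 and N3 toward C8. N7-C9 should be the shorter of the two forming bonds at the transition state, and N3-C8 should be the longer. The forecaster pictured both bonds as still long at that point. The forecaster concluded that the geometry would stay well removed from the product and that the transition state would be early. The forecaster thought the addition of an aryl azide to an alkene of this kind should be sluggish. The forecaster reasoned that the oxygen substituent should give mild activation at most, and the barrier should show that.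

Now to the computed path. The path has a single stage. What do the forming bonds look like at the saddle point? The optimised transition state has N3-C8 at 2.19 Å at the transition state. The forecast of 2.35 Å for N3-C8 was 0.16 Å too long. The other forming bond appears as N7-C9 at 2.07 Å. The forecast of 2.18 Å for N7-C9 was 0.11 Å too long, which counts as a hit. In the closed ring the calculation finds N3-C8 at 1.43 Å at the product end of the path and N7-C9 at 1.48 Å.

How far have the bonds come at the saddle point? The charges are IAO charges and the bond orders are of Wiberg's kind, in the IAO basis, at B3LYP-D3(BJ)/def2-SVP. The two forming bonds appear as N3-C8 with a bond order of 0.30 at the transition state and N7-C9 with a bond order of 0.39. The bonds of the original frameworks appear as N3-N5 with a bond order of 1.38, C8-C9 with a bond order of 1.48 and N7-N5 with a bond order of 2.08. The four atoms that join can be followed by their charges. For N3 the path runs from a charge of -0.25 e on N3 at the reactant end of the path to a charge of -0.19 e on N3 at the transition state. For C8 it runs from a charge of 0.01 e on C8 at the reactant end of the path to a charge of 0.06 e on C8 at the transition state. For N7 it runs from a charge of -0.17 e on N7 at the reactant end of the path to a charge of -0.15 e on N7 at the transition state. For C9 it runs from a charge of -0.15 e on C9 at the reactant end of the path to a charge of -0.14 e on C9 at the transition state. N3-C8 stands at 29% of its change in bond order, and N7-C9 stands at 40% of its change in bond order. The two forming bonds have made 35% of their change in bond order on average. The blind forecast that the transition state would be early holds: the transition state is early.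

Which pairing of frontier orbitals lies closer? Here the gap from the HOMO of partner B to the LUMO of partner A at B3LYP-D3(BJ)/def2-SVP, 5.7 eV, is smaller than the gap from the HOMO of partner A to the LUMO of partner B at B3LYP-D3(BJ)/def2-SVP, 6.5 eV.

The energies come next. What follows is electronic energy at ωB97M-V/def2-TZVP on geometries from B3LYP-D3(BJ)/def2-SVP in the gas phase, with each barrier counted from the separated molecules, wherever nothing else is named. Over the whole step the calculation gives a -33.3 kcal/mol reaction energy in electronic energy between the separate, relaxed molecules of the two sides at ωB97M-V/def2-TZVP//B3LYP-D3(BJ)/def2-SVP in the gas phase. What does it cost the partners to reach the geometry of the saddle point? On this question, the electronic distortion energy of partner A at B3LYP-D3(BJ)/def2-SVP in the gas phase, 23.5 kcal/mol, is larger than that of partner B, 9.5 kcal/mol. Opposite that cost stands an electronic interaction energy of -18.7 kcal/mol between the two distorted partners at the transition state at B3LYP-D3(BJ)/def2-SVP in the gas phase. How high is the climb? One figure for it is a barrier that comes to 14.4 kcal/mol in electronic energy above the separated molecules at B3LYP-D3(BJ)/def2-SVP in the gas phase. The second figure is a barrier that comes to 20.9 kcal/mol in electronic energy above the separated molecules at ωB97M-V/def2-TZVP//B3LYP-D3(BJ)/def2-SVP in the gas phase. The blind forecast of 18.5 kcal/mol for the barrier in electronic energy above the separated molecules at ωB97M-V/def2-TZVP//B3LYP-D3(BJ)/def2-SVP in the gas phase was 2.4 kcal/mol too low.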